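Here is the reaction, and you begin with its bonds: in `O=[C:5]1[CH:8]=[C:7](C2CC2)[C@H:3]1F>>O=[C:5]=[CH:8]/[C:7](C1CC1)=[CH:3]/F`, C5-C3 breaks, C5-C8 rises to a double bond, C7-C3 rises to a double bond and C8-C7 drops to a single bond. As drawn, from left to right, this step is an electrocyclic ring opening of a cyclobutenone to a vinylketene.

What are you looking at on the left? The reactant `O=[C:5]1[CH:8]=[C:7](C2CC2)[C@H:3]1F` has a four-membered ring, and its ring atoms run C5, C8, C7, C3 and back to C5. C5 is the carbonyl carbon, joined to the oxygen by a double bond. C8 carries one hydrogen and is doubly bonded to C7. C7 carries the cyclopropyl group, a three-membered ring of which no bond changes here. C3 is a stereocentre as drawn: it carries fluorine and one hydrogen, and its two ring bonds go to C7 and C5.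

Does any bond form between atoms that are apart in the reactant? No. The four ring atoms remain linked as a chain, C5, C8, C7, C3, and the gap opens between the carbonyl carbon and the fluorine-bearing carbon.

Now the right-hand side, `O=[C:5]=[CH:8]/[C:7](C1CC1)=[CH:3]/F`. What is new in it? The ring is gone, and oxygen, C5 and C8 stand in a row joined by two double bonds, the ketene unit. A new double bond joins C7 to C3. C5 now bears only the oxygen and C8, and C3 bears fluorine, one hydrogen and its double bond to C7, which still carries the cyclopropyl group.

Geometries from B3LYP-D3(BJ)/def2-SVP; on them electronic energies in the gas phase, barriers from the reactant at its lowest located minimum. +3.8 kcal/mol: by so much this step's barrier moves from B3LYP-D3(BJ)/def2-SVP, 21.3 kcal/mol, to ωB97M-V/def2-TZVP, 25.1 kcal/mol. In its class, 578 steps computed alike, the same change comes to +3.4 kcal/mol in the median and to between +2.4 kcal/mol and +4.4 kcal/mol in eight of ten: this step lies inside that span. For a next step of this class computed alike: add the class's median to the barrier at B3LYP-D3(BJ)/def2-SVP and allow for 1.0 kcal/mol: so near the sum came to the barrier at ωB97M-V/def2-TZVP in eight of ten or more of these steps. For this step the sum is 24.7 kcal/mol and the barrier at ωB97M-V/def2-TZVP 25.1 kcal/mol: 0.4 kcal/mol apart, within the allowance.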